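The forecaster pictured charge spread over three atoms of one molecule and a plain double bond on the other: `C=C/[CH:9]=[N+:3](/C)[CH2-:8].C[C:7](CC#N)=[CH2:2]>>C=C[C@@H:9]1[N:3](C)[CH2:8][C@@:7](C)(CC#N)[CH2:2]1`. As drawn, from left to right, this step is a 1,3-dipolar cycloaddition of an azomethine ylide to an alkene. Partner A is `C=C/[CH:9]=[N+:3](\[CH2-:8])C`, which bears N3, C8 and C9, and partner B is `[CH2:2]=[C:7](C)CC#N`, which bears C2 and C7.

Which atoms take part? Partner A has a vinyl group on C9, a methyl group on N3 and a bare methylene end at C8. Partner B has a methyl group and a cyanomethyl group on C7, and C2 is a bare methylene end. Two bonds form, C9-C2 and C8-C7, and a five-membered ring closes.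

How high should the barrier be? The forecaster reasoned that the intervening methylene would insulate the cyano group from the double bond. It inferred that the alkene would bring little activation and only a weak inductive pull. The forecaster expected the quaternary centre forming at C7 to push the barrier up. It expected the vinyl group's stabilising of the ylide to do the same.

What should the two forming bonds look like? The forecaster expected C9-C2 to be the shorter forming bond because it would end at a bare methylene. It expected C8-C7 to stay longer because it would have to form at the doubly substituted carbon C7.

Where should the transition state sit? The forecaster reasoned that making two new single bonds from a reactive dipole would release a great deal of energy. It concluded that the transition state should sit early on the path.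

Now the calculation, and the height of the climb. What follows is electronic energy at ωB97M-V/def2-TZVP on geometries from B3LYP-D3(BJ)/def2-SVP in the gas phase, with each barrier counted from the complex of the two partners, wherever nothing else is named. Level after level on the same structures (the saddle point and the minima on both sides, from B3LYP-D3(BJ)/def2-SVP), the barrier in electronic energy above the complex of the two partners in the gas phase reads 6.6 kcal/mol at B3LYP-D3(BJ)/def2-SVP, 8.2 kcal/mol at B3LYP-D3(BJ)/def2-TZVP, 8.4 kcal/mol at M06-2X/def2-TZVP, 7.5 kcal/mol at ωB97X-D/def2-SVP and 7.3 kcal/mol at ωB97M-V/def2-TZVP. The blind forecast of 16.0 kcal/mol for the barrier in electronic energy above the complex of the two partners at ωB97M-V/def2-TZVP//B3LYP-D3(BJ)/def2-SVP in the gas phase proved 8.7 kcal/mol too high.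

What does the climb ask of each partner? The electronic distortion energy of partner A at B3LYP-D3(BJ)/def2-SVP in the gas phase, 8.9 kcal/mol, and that of partner B, 8.8 kcal/mol, are about the same. Opposite this distortion stands an electronic interaction energy of -19.3 kcal/mol between the two distorted partners at the transition state at B3LYP-D3(BJ)/def2-SVP in the gas phase.

Which frontier orbitals lie closest across the two partners? The gap from the HOMO of partner B to the LUMO of partner A at B3LYP-D3(BJ)/def2-SVP, 6.6 eV, is larger than the gap from the HOMO of partner A to the LUMO of partner B at B3LYP-D3(BJ)/def2-SVP, 3.9 eV.

Does the path stop anywhere between its two ends? The path runs in one stage. Its balance is a reaction energy that comes to -56.0 kcal/mol in electronic energy between the minima at the two ends of the path at ωB97M-V/def2-TZVP//B3LYP-D3(BJ)/def2-SVP in the gas phase.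

How far apart are the joining carbons at the saddle point? The reacting atoms there form a ring of five, in an exo arrangement. The optimised structure has a C9-C2 distance of 2.45 Å at the transition state. The forecast of 2.20 Å for C9-C2 proved 0.25 Å too short. The other forming bond has a C8-C7 distance of 2.34 Å. The forecast of 2.45 Å for C8-C7 proved 0.11 Å too long, which counts as a hit. C9-C2 at the transition state, 2.45 Å, is longer than C8-C7, 2.34 Å. The forecast that C9-C2 would be the shorter forming bond does not hold. The finished ring has a C9-C2 distance of 1.56 Å at the product end of the path and a C8-C7 distance of 1.57 Å.

How far along the path does the saddle point stand? The bond orders are of Wiberg's kind, in the IAO basis and the charges are IAO charges, at B3LYP-D3(BJ)/def2-SVP. The forming bonds have reached a C9-C2 bond order of 0.27 at the transition state and a C8-C7 bond order of 0.30. Within the partners, the structure carries a C9-N3 bond order of 1.26, a C2-C7 bond order of 1.58 and an N3-C8 bond order of 1.32. C9-C2 has covered 26% of the way to its product bond order, and C8-C7 has covered 30% of the way to its product bond order. On average the two forming bonds stand at 28% of their change in bond order. The blind forecast that the transition state would be early holds: the transition state is early.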